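`CC[N+:9](=[CH2:1])[O-:4].CO[C:6]#[CH:7]`

What happens when this nitrone and this alkyne react, which bonds change, and how high is the barrier?

Start with the ring of the reacting atoms at the saddle point: five atoms, C1, N9, O4, C7 and C6, which you can pick out of the reaction as drawn, `CC[N+:9](=[CH2:1])[O-:4].CO[C:6]#[CH:7]>>CC[N:9]1[CH2:1][C:6](OC)=[CH:7][O:4]1`.

As drawn, from left to right, this step is a 1,3-dipolar cycloaddition of a nitrone to an alkyne.

Take the nitrone, `CC[N+:9](=[CH2:1])[O-:4]`, atom by atom. N9 carries a formal positive charge and has three neighbours: the carbon of an ethyl group, the methylene carbon C1, joined to it by a double bond, and O4, joined to it by a single bond. O4 carries a formal negative charge and has no other neighbour. C1 carries two hydrogens. Read along the nitrone, C1, N9 and O4 make a chain of three atoms, with C1 and O4 at its ends.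

The alkyne, `CO[C:6]#[CH:7]`, has no formal charge and brings C6 and C7, joined by a triple bond. C6 carries a methoxy group through its oxygen. C7 is the terminal carbon and carries one hydrogen.

Now pair the ends. C1 is joined to the methoxy-bearing carbon: C1-C6 forms. O4 is joined to the hydrogen-bearing carbon: O4-C7 forms. C1-N9 drops to a single bond, and C6-C7 drops to a double bond. N9-O4 is drawn as a single bond on each side of the arrow. No bond within the ethyl or methoxy group changes.

The product, `CC[N:9]1[CH2:1][C:6](OC)=[CH:7][O:4]1`, holds a new ring closed by those two new bonds, and both formal charges are gone: N9 is neutral and still bears its ethyl group, C6 keeps its methoxy group, and C7 keeps its hydrogen.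

In this class two molecules meet at the saddle point; level, geometries and harmonic frequencies: B3LYP-D3(BJ)/def2-SVP, gas phase; both barriers count from the separated molecules.

The energy that vibrations keep at absolute zero, the zero-point energy, differs between starting point and saddle point: that difference is added.

The barrier goes from 8.9 kcal/mol in electronic energy to 10.0 kcal/mol with zero-point energy: by +1.1 kcal/mol.

203 reactions of the class are counted: their median correction is +1.1 kcal/mol, and four of five run from +0.8 kcal/mol to +1.4 kcal/mol.

For a further reaction of the class: its electronic barrier plus 1.1 kcal/mol, margin 0.3 kcal/mol: enough in at least four of five counted reactions.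

Here: 10.0 kcal/mol by the sum, 10.0 kcal/mol by the calculation: 0.0 kcal/mol apart, inside the margin.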